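`[H]/N=[C:2](/C#N)[O:5][CH:9]=O`

What happens to the barrier for losing carbon dioxide when the methyl group on C2 is swapped for a cyano group?

Look at the cyano member as drawn: `[H]/N=[C:2](/C#N)[O:5][CH:9]=O>>[H]/N=[CH:2]/C#N.O=[C:9]=[O:5]`. C2 carries the cyano group, the imine nitrogen and O5, and O5 is joined to the formyl carbon C9, which carries H9. The methyl member, `[H]/N=[C:2](/C)[O:5][CH:9]=O`, has a methyl group on C2 in place of the cyano group and is otherwise the same. C2-H9 forms, C9-H9 breaks, C2-O5 breaks and O5-C9 rises to a double bond. The varied group therefore sits directly on an atom that both gains and loses a bond. At the transition state the reacting atoms form a ring of four atoms.

From these structures, the forecaster reasoned that H9 would move to C2 like a hydride. A cyano group should make C2 a better acceptor for that hydrogen and should also destabilize the reactant. A methyl group should do the opposite, and it should leave C2 a poorer acceptor. Both effects were expected to push the same way. The forecaster concluded that the cyano member would have the lower barrier, and that a definite gap would separate the two members.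

Energies are given in electronic energy at ωB97M-V/def2-TZVP//B3LYP-D3(BJ)/def2-SVP in the gas phase, unless something else is named, and a barrier is counted from the minimum at the reactant end of the path. On the order of the two barriers: the blind forecast that the cyano member would have the lower barrier does not hold: the barrier in electronic energy above the minimum at the reactant end of the path at ωB97M-V/def2-TZVP//B3LYP-D3(BJ)/def2-SVP in the gas phase for the cyano member, 68.6 kcal/mol, is higher than that for the methyl member, 59.7 kcal/mol. The blind forecast of 4.0 kcal/mol for the gap by which the cyano member would lie below the other, both barriers taken in electronic energy above the minimum at the reactant end of the path at ωB97M-V/def2-TZVP//B3LYP-D3(BJ)/def2-SVP in the gas phase, came out 12.9 kcal/mol too large. Going from the methyl group to the cyano group on C2, the barrier in electronic energy above the minimum at the reactant end of the path at ωB97M-V/def2-TZVP//B3LYP-D3(BJ)/def2-SVP in the gas phase of the cyano member lies 8.9 kcal/mol above that of the methyl member.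

To look inside each transition state, take the bonds one at a time. The bond orders are of Wiberg's kind, in the IAO basis, at B3LYP-D3(BJ)/def2-SVP. Take C2-O5 to start with: the share of its change in bond order that C2-O5 has made at the transition state of the methyl member, 77%, is larger than that at the transition state of the cyano member, 71%. Now C9-H9, at the other end of the moving hydrogen: the share of its change in bond order that C9-H9 has made at the transition state of the methyl member, 34%, is smaller than that at the transition state of the cyano member, 41%. Then C2-H9: the two members are about the same in the mean share of their change in bond order that the three forming and breaking bonds have made and the share of its change in bond order that C2-H9 has made, all at the transition state.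

Each member also ranks its own bonds. At the transition state of the methyl member, C2-H9 is less advanced than C2-O5, and C2-O5 is further along than C9-H9 at the transition state of the methyl member. At the transition state of the cyano member, C2-H9 is less advanced than C2-O5, and C2-O5 is further along than C9-H9 at the transition state of the cyano member. On how evenly the bonds change, the synchronicity at the transition state of the cyano member, 0.75, is larger than that at the transition state of the methyl member, 0.66. As for the place of the saddle point along the path, the transition state is central in both members.

The step ends in carbon dioxide plus `[H]/N=C/C#N` or `[H]/N=C/C`, and the reaction energy in electronic energy between the minima at the two ends of the path at ωB97M-V/def2-TZVP//B3LYP-D3(BJ)/def2-SVP in the gas phase for the methyl member, -17.5 kcal/mol, is higher than that for the cyano member, -21.4 kcal/mol.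

The method used for the geometries has its own numbers for the barriers. Here the calculation gives a barrier of 54.4 kcal/mol in electronic energy above the minimum at the reactant end of the path at B3LYP-D3(BJ)/def2-SVP in the gas phase for the methyl member. Beside it stands a barrier of 61.6 kcal/mol in electronic energy above the minimum at the reactant end of the path at B3LYP-D3(BJ)/def2-SVP in the gas phase for the cyano member.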